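Exam question: follow the reaction `COc1ccccc1[C@:5]1(C(F)(F)F)[CH2:2][C:7](=O)[O:9]1>>COc1ccccc1[C:5](C(F)(F)F)=[CH2:2].O=[C:7]=[O:9]` along its path, from the reactant end to the product end, and say how the bonds change and how high the barrier stands.

Answer: two bonds have to break, C2-C7 and C5-O9. No bond has to be made between atoms that are apart; C2-C5 rises to a double bond and O9-C7 rises to a double bond. The reactant `COc1ccccc1[C@:5]1(C(F)(F)F)[CH2:2][C:7](=O)[O:9]1` contains a four-membered ring with three carbons and one oxygen. C5 is the quaternary ring carbon: it carries the trifluoromethyl group and the ortho-methoxyphenyl group, and it is bonded to C2 and O9. C2 is the ring methylene, bonded to C5 and C7. C7 is the carbonyl carbon of the ring, bonded to C2 and O9 and carrying a doubly bonded oxygen. O9 is the ring oxygen between C7 and C5. Once C2-C7 and C5-O9 are cut, the ring divides into two molecules: the alkene `[CH2:2]=[C:5](c1ccccc1OC)C(F)(F)F`, in which C5 and C2 remain joined, and `O=[C:7]=[O:9]`, in which C7 keeps O9 and its carbonyl oxygen.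

As drawn, from left to right, this step is a loss of carbon dioxide from a beta-lactone ([2+2] cycloreversion to an alkene).

The structures leave open the height of the barrier, the place of the transition state and the timing of the two breaks. Two conventions hold from here on. Energies are given in electronic energy at B3LYP-D3(BJ)/def2-SVP in the gas phase, unless something else is named, and a barrier is counted from the minimum at the reactant end of the path. Bond orders are Wiberg bond orders in the IAO basis.

For the ring atoms, look at C2-C7 and C5-O9: at 5% of the stretch of the path in which the bonds change the electronic energy at B3LYP-D3(BJ)/def2-SVP in the gas phase is 10.5 kcal/mol above the minimum at the reactant end of the path, with C2-C7 at 1.52 Å (bond order 0.94), C5-O9 at 1.69 Å (0.77).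

How high does the path go? The computed profile has a barrier in electronic energy above the minimum at the reactant end of the path at B3LYP-D3(BJ)/def2-SVP in the gas phase that comes to 32.5 kcal/mol. Beside it stands a barrier in electronic energy above the minimum at the reactant end of the path at ωB97M-V/def2-TZVP//B3LYP-D3(BJ)/def2-SVP in the gas phase that comes to 41.7 kcal/mol.

Where does the transition state lie? The transition state comes at 57% of the stretch of the path in which the bonds change. Judged by how far the bond changes have come, the transition state is central.

Do C2-C7 and C5-O9 change together or one after the other? Along the path C2-C7 lags behind C5-O9. C5-O9 reaches half of its change at 37% of the stretch of the path in which the bonds change, and C2-C7 reaches half of its change at 66% of that stretch.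

Which of the two bonds has come further at the transition state? C5-O9 is further along than C2-C7 at the transition state. The path runs in one stage.

Return to C2-C7 and C5-O9: at 77% of the stretch of the path in which the bonds change the electronic energy at B3LYP-D3(BJ)/def2-SVP in the gas phase is 22.6 kcal/mol above the minimum at the reactant end of the path, with C2-C7 at 1.93 Å (bond order 0.30), C5-O9 at 2.39 Å (0.03). The point at 77% of that stretch is not the path's end: its energy stands 39.8 kcal/mol above the minimum at the product end of the path. The calculation gives a reaction energy of -17.2 kcal/mol in electronic energy between the minima at the two ends of the path at B3LYP-D3(BJ)/def2-SVP in the gas phase.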